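Which bonds have to be made and broken in `CC[C:8](=[O:9])/[C:2](c1ccco1)=[C:5](/C)[O:6][SiH3:4]>>CC/[C:8]([O:9][SiH3:4])=[C:2](\c1ccco1)[C:5](C)=[O:6]`? O9-Si4 is the bond to be made, and O6-Si4 is the bond to be broken. As drawn, from left to right, this step is a 1,5-shift of a silyl group between the two oxygens of a silyl enol ether of a 1,3-dicarbonyl compound.

What does the starting molecule carry at its reacting atoms? The reactant, `CC[C:8](=[O:9])/[C:2](=[C:5](/C)[O:6][SiH3:4])c1ccco1`, has the silyl group on O6, and Si4 bears three hydrogens beside that oxygen. O6 is bonded to C5, which also bears a methyl group and is joined by a double bond to C2. C2 bears a furan ring, attached through the ring carbon next to the ring oxygen, and is joined by a single bond to C8. C8 is a ketone carbon: it carries an ethyl group and a double bond to O9.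

What links the two oxygens? They are the ends of the chain O6, C5, C2, C8, O9, and in the reactant Si4 is bonded to the O6 end.

Which bonds of that chain change order? C8-C2 rises to a double bond, and C5-O6 rises to a double bond. O9-C8 drops to a single bond, and C2-C5 drops to a single bond.

What is new in the product? In `CC/[C:8]([O:9][SiH3:4])=[C:2](/[C:5](C)=[O:6])c1ccco1`, the silyl group is on O9, and C8 bears that oxygen, the ethyl group and a double bond to C2. C5 is now the ketone carbon, with its methyl group and O6 as the carbonyl oxygen. The furan ring takes no part in the bond changes as drawn, and both structures are neutral, with no formal charge on any atom.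

Barriers from the reactant at its lowest located minimum, in electronic energy, in the gas phase, on geometries optimised at B3LYP-D3(BJ)/def2-SVP. Between B3LYP/def2-SVP and B3LYP-D3(BJ)/def2-SVP this step's barrier moves by -0.6 kcal/mol: from 4.9 kcal/mol to 4.3 kcal/mol. Among the 49 steps of its class computed alike the median move is -0.3 kcal/mol; between -0.8 kcal/mol and +0.5 kcal/mol lie eight of ten: this step lies inside that span. The class's median move, -0.3 kcal/mol, is small: what counts on a next step of this class computed alike is the allowance: the barrier at B3LYP/def2-SVP with the median added came within 0.8 kcal/mol of the barrier at B3LYP-D3(BJ)/def2-SVP in eight of ten or more of these steps. Held against this step: the sum, 4.6 kcal/mol, lies 0.3 kcal/mol from the barrier at B3LYP-D3(BJ)/def2-SVP, 4.3 kcal/mol: inside the allowance.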